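`CO[C@H:8]([CH:2]=[CH2:1])[C@H:4](OC)[CH:6]=[CH2:9]`

We start with what sits on the reacting atoms. C8 and C4 are bonded to each other, and each carries a methoxy group and a vinyl group. The vinyl carbons are C2 and C1 on one side, C6 and C9 on the other. We write the step as `CO[C@H:8]([CH:2]=[CH2:1])[C@H:4](OC)[CH:6]=[CH2:9]>>CO/[CH:8]=[CH:2]/[CH2:1][CH2:9]/[CH:6]=[CH:4]\OC`.

As drawn, from left to right, this step is a Cope rearrangement.

C1-C9 forms and C8-C4 breaks. C1-C2 drops to a single bond and C2-C8 rises to a double bond; on the other side, C6-C9 drops to a single bond and C4-C6 rises to a double bond. At the saddle point the reacting atoms form a ring of six atoms, in a boat shape.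

How high should this climb be? The forecaster reasoned that oxygen lone pairs on C8 and C4 would ease the loosening of C8-C4, so it expected a barrier below that of the unsubstituted diene. The forecaster expected the eclipsed allyl units of the boat to cost energy against this.

And where should the step end? The forecaster reasoned that both new double bonds would gain from oxygen attached directly, as enol ethers. It expected each alkene to gain from being disubstituted instead of monosubstituted. It expected the cis enol ether to give some of that back. It concluded that the step should run downhill.

Now we turn to the calculation: what follows is electronic energy at ωB97M-V/def2-TZVP on geometries from B3LYP-D3(BJ)/def2-SVP in the gas phase, with each barrier counted from the reactant at its lowest located minimum, wherever nothing else is named. For this saddle point we have a 43.7 kcal/mol barrier in electronic energy above the reactant at its lowest located minimum at ωB97M-V/def2-TZVP//B3LYP-D3(BJ)/def2-SVP in the gas phase. The blind forecast of 36.0 kcal/mol for the barrier in electronic energy above the reactant at its lowest located minimum at ωB97M-V/def2-TZVP//B3LYP-D3(BJ)/def2-SVP in the gas phase came out 7.7 kcal/mol too low.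

Zero-point energy is the vibrational energy that a molecule keeps even in its lowest vibrational state. With that term in place we find a 42.8 kcal/mol barrier in electronic energy with zero-point energy above the reactant at its lowest located minimum at ωB97M-V/def2-TZVP//B3LYP-D3(BJ)/def2-SVP in the gas phase. Next along the line comes a 42.3 kcal/mol barrier in enthalpy above the reactant at its lowest located minimum at ωB97M-V/def2-TZVP//B3LYP-D3(BJ)/def2-SVP in the gas phase. Then we reach a 43.8 kcal/mol barrier in free energy (harmonic, 1 atm) above the reactant at its lowest located minimum at ωB97M-V/def2-TZVP//B3LYP-D3(BJ)/def2-SVP in the gas phase. Treating the soft vibrations differently yields a 43.2 kcal/mol barrier in free energy (low modes after Grimme, 1 atm) above the reactant at its lowest located minimum at ωB97M-V/def2-TZVP//B3LYP-D3(BJ)/def2-SVP in the gas phase. Changing the standard state leads to a 43.8 kcal/mol barrier in free energy (harmonic, 1 M) above the reactant at its lowest located minimum at ωB97M-V/def2-TZVP//B3LYP-D3(BJ)/def2-SVP in the gas phase. Its partner for the other treatment is a 43.2 kcal/mol barrier in free energy (low modes after Grimme, 1 M) above the reactant at its lowest located minimum at ωB97M-V/def2-TZVP//B3LYP-D3(BJ)/def2-SVP in the gas phase.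

Where does the count start? The path has a starting minimum of its own, and from there the calculation finds a 39.8 kcal/mol barrier in electronic energy above the minimum at the reactant end of the path at ωB97M-V/def2-TZVP//B3LYP-D3(BJ)/def2-SVP in the gas phase.

Now for where the step leads. The path ends with a reaction energy that comes to -9.6 kcal/mol in electronic energy between the minima at the two ends of the path at ωB97M-V/def2-TZVP//B3LYP-D3(BJ)/def2-SVP in the gas phase. We also note a reaction energy that comes to -12.0 kcal/mol in electronic energy between the minima at the two ends of the path at B3LYP-D3(BJ)/def2-SVP in the gas phase. We finish with a reaction energy that comes to -6.8 kcal/mol in electronic energy between the reactant and the product, each at its lowest located minimum at ωB97M-V/def2-TZVP//B3LYP-D3(BJ)/def2-SVP in the gas phase. The blind forecast of -12.0 kcal/mol for the reaction energy in electronic energy between the reactant and the product, each at its lowest located minimum at ωB97M-V/def2-TZVP//B3LYP-D3(BJ)/def2-SVP in the gas phase came out 5.2 kcal/mol too low.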